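How high is the barrier of this step, and how far does that number differ from one level of theory to another?

Let us start with the drawing, since everything else hangs on it: `[CH:6]#[N+:7][CH2-:5].CCO[CH:8]=[C:1](C)C>>CCO[C@@H:8]1[CH2:5][N:7]=[CH:6][C:1]1(C)C`. On the left, C5 is a methylene end with a formal negative charge. It is bonded to N7, which bears the formal positive charge. C6, at the other end, carries one hydrogen and is joined to N7 by a triple bond. In the alkene, C8 carries the ethoxy group and one hydrogen, while C1 carries two methyl groups.

The step drawn here, read from left to right, is a 1,3-dipolar cycloaddition of a nitrile ylide to an alkene.

Follow the labels across the arrow. C6-C1 forms, C5-C8 forms, C6-N7 drops to a double bond, and C1-C8 drops to a single bond. The product therefore holds a five-membered ring of C1, C8, C5, N7 and C6, with the ethoxy group still on C8 and both methyl groups still on C1.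

The saddle point and the minima on both sides were optimised at B3LYP-D3(BJ)/def2-SVP, and each further level is a single point on those geometries. That leaves three questions for us. How high is the barrier at the level of the geometries? What do the single points give? And how far does each one stand from the geometry's own number?

Unless something else is named, barriers are counted from the separated molecules and given in electronic energy, in the gas phase, at B3LYP-D3(BJ)/def2-SVP. For this step, the calculation finds a barrier that comes to 10.6 kcal/mol above the separated molecules, in electronic energy at B3LYP-D3(BJ)/def2-SVP in the gas phase. The next single point brings a barrier that comes to 16.9 kcal/mol above the separated molecules, in electronic energy at B3LYP/6-31G(d)//B3LYP-D3(BJ)/def2-SVP in the gas phase. The last one brings a barrier that comes to 11.9 kcal/mol above the separated molecules, in electronic energy at M06-2X/6-311+G(d,p)//B3LYP-D3(BJ)/def2-SVP in the gas phase.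

Now the reaction energies, taken in the same order. Going from the two reactants to the ring, the step has a -65.4 kcal/mol reaction energy between the separate, relaxed molecules of the two sides, in electronic energy at B3LYP-D3(BJ)/def2-SVP in the gas phase. The next single point yields a -61.7 kcal/mol reaction energy between the separate, relaxed molecules of the two sides, in electronic energy at B3LYP/6-31G(d)//B3LYP-D3(BJ)/def2-SVP in the gas phase. The last one yields a -72.4 kcal/mol reaction energy between the separate, relaxed molecules of the two sides, in electronic energy at M06-2X/6-311+G(d,p)//B3LYP-D3(BJ)/def2-SVP in the gas phase.

Back to the barrier, then, and to your second question: how large is each shift against the geometry's own level? Take the single points in the same order again. In electronic energy in the gas phase, the change from B3LYP-D3(BJ)/def2-SVP to B3LYP/6-31G(d)//B3LYP-D3(BJ)/def2-SVP raises the barrier, counted from the separated molecules, by 6.3 kcal/mol. For the last single point, in electronic energy in the gas phase, the change from B3LYP-D3(BJ)/def2-SVP to M06-2X/6-311+G(d,p)//B3LYP-D3(BJ)/def2-SVP raises the barrier, counted from the separated molecules, by 1.3 kcal/mol.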